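What can be read off the drawing comes first: `c1cc2c(cc1)c(c(C)n2C[C@H](CSc1cc2ccccc2cc1)[OH:2])C.CN(c1cc[n+:1]([C:7](=O)C)cc1)C.CC(=O)[O-:8]>>c1(C)c(c2c(cccc2)n1C[C@H](CSc1ccc2c(c1)cccc2)[O:2][C:7](C)=O)C.CC([OH:8])=O.CN(C)c1cc[n:1]cc1`. O2 is the hydroxyl oxygen of a secondary alcohol and carries H2. Its carbon bears two methylene arms: one goes to a ring nitrogen, the other to a sulfur atom on a naphthyl group. C7 is the carbonyl carbon of the acetyl group, and it is bonded to N1. N1 is the positively charged ring nitrogen of the acetyl dimethylaminopyridinium, with the dimethylamino group on the ring carbon opposite it. O8 is an oxygen of the acetate, which bears the negative charge. Between the two sides, O2-C7 and H2-O8 form, and C7-N1 and O2-H2 break.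

The step is an acyl transfer from an acyl pyridinium ion to an alcohol, with a carboxylate taking the proton.

The forecaster had the structures, the bonds that change, the method and the questions, but no number. The forecaster expected a tight ion pair in the gas phase, and it reasoned that charge attraction would stabilise that pair. It reasoned that this stabilisation would add to the barrier. The forecaster judged that shifting the charge of acetate onto O2 would cost little because the proton should move as O2 bonded to C7. The forecaster reasoned that the dimethylamino group should make the pyridine a decent leaving group (a mistake, since this donor makes it more basic and a poorer leaving group) and should also strengthen the cation. It expected C7-N1 to be clearly stretched at the transition state and short of broken. The forecaster argued that acetate should be a strong base in the gas phase. It reasoned that an alcohol should become nucleophilic enough only once substantially deprotonated. It expected H2 to sit toward O8 at the saddle.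

For the bonds that break, the optimised structures give C7-N1 of length 1.48 Å at the reactant end and an O2-H2 distance of 1.01 Å at the start of the path. Next comes lengths of 2.00 Å for O2-C7 and 1.20 Å for H2-O8 and 1.52 Å for C7-N1 and 1.22 Å for O2-H2 at the saddle. On the proton and its new partner, the forecast of 1.12 Å for H2-O8 was 0.08 Å too short. The guess of 1.75 Å for C7-N1 ended up 0.23 Å too long.

Bond orders are of Wiberg's kind, computed with GFN2-xTB. The two bonds at C7 carry an O2-C7 bond order of 0.29 in the transition structure and a C7-N1 bond order of 0.84. The two bonds at H2 carry an O2-H2 bond order of 0.38 and an H2-O8 bond order of 0.44. For the bonds that form, the computation yields O2-C7 of length 1.37 Å at the product end of the path and an H2-O8 distance of 0.98 Å at the path's product end.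

How high the barrier stands is the remaining question.

The neural network potential OrbMol v2 gave energies and structures. The potential stands in for ωB97M-V with def2-TZVPD. Electronic energies were corrected by a small network taught on similar steps at the potential's target DFT level.

Barriers are counted from the minimum at the start of the path, in gas-phase electronic energy; at the start of the path the molecules form a single complex.

The computation yields a 3.6 kcal/mol barrier. The blind guess of 12.5 kcal/mol for the barrier came out 8.9 kcal/mol too high. The step comes out with a -13.4 kcal/mol reaction energy between the path's two minima, where the products remain together as one complex. A single conformer and arrangement of the partners was followed, and a lower one may exist. Zero-point energy is left out of the electronic energies, and a hydrogen moves in this step. At the end of this path the pyridine has left the carbon; a shallow tetrahedral adduct on the way is not ruled out at the reference level.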